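Question: for the step `CC(C)(C)[C@H:4]1[CH2:3][CH2:5][C:2]1=O>>CC(C)(C)[CH:4]=[CH2:3].O=[C:2]=[CH2:5]`, which bonds change, what is its barrier, and where does that barrier stand among the steps of its class?

The ring carbon C4 bears a tert-butyl group and one hydrogen and is the stereocentre of the molecule; its ring neighbours are the carbonyl carbon C2 and the methylene carbon C3, and a second methylene carbon, C5, links C3 to C2. The step drawn here, read from left to right, is a [2+2] cycloreversion of a cyclobutanone to a ketene and an alkene. The reactant `CC(C)(C)[C@H:4]1[CH2:3][CH2:5][C:2]1=O` is a four-membered ring ketone. In its ring, C5-C3 breaks and C4-C2 breaks. C3-C4 rises to a double bond in the alkene `[CH2:3]=[CH:4]C(C)(C)C`, with the tert-butyl group on C4 and C3 as a methylene end. C5-C2 rises to a double bond in the ketene `[CH2:5]=[C:2]=O`, where C2 now carries double bonds to oxygen and to C5.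

Geometries from B3LYP-D3(BJ)/def2-SVP; on them electronic energies in the gas phase, barriers from the reactant at its lowest located minimum. 54.4 kcal/mol at B3LYP/def2-SVP, 53.7 kcal/mol at B3LYP-D3(BJ)/def2-SVP: this step's barrier moves by -0.7 kcal/mol between the two. In its class, 44 steps computed alike, the same change comes to -0.8 kcal/mol in the median and to between -1.3 kcal/mol and -0.3 kcal/mol in eight of ten: this step lies inside that span. For a next step of this class computed alike, add the class's median to its barrier at B3LYP/def2-SVP and allow 0.5 kcal/mol either way for the barrier at B3LYP-D3(BJ)/def2-SVP: in the class itself that held for eight of ten or more of the steps. If nothing is added, this step's barrier at B3LYP/def2-SVP is 0.7 kcal/mol off the one at B3LYP-D3(BJ)/def2-SVP; the sum with the median, 53.6 kcal/mol, is 0.1 kcal/mol off, within the allowance. The 44 steps counted include this step.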